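`C/[C:7](=[CH:4]/[C:5](C1CCCC1)=[O:1])[O:9][CH:8]=O`

Reacting atoms first, and what hangs on them. C7 carries a methyl group and O9, C5 carries a cyclopentyl group and O1, C4 between them carries one hydrogen, and C8 is a formyl carbon with its hydrogen and its own carbonyl oxygen. The step as drawn: `C/[C:7](=[CH:4]/[C:5](C1CCCC1)=[O:1])[O:9][CH:8]=O>>C[C:7](/[CH:4]=[C:5](/C1CCCC1)[O:1][CH:8]=O)=[O:9]`. The step drawn here, read from left to right, is a 1,5-shift of an acyl group between the two oxygens of an enol ester of a 1,3-dicarbonyl compound.

In the reactant, C4-C7 is the double bond of the enol part and O1-C5 is a ketone carbonyl. O9 is the ester oxygen, bonded to C7 on one side and to C8 on the other. The acyl group here is a formyl group, with only a hydrogen on C8 beside its carbonyl oxygen. Across C4-C7 as drawn, O9 stands on the same side as C5, and the methyl group stands on the opposite side.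

O1-C8 forms and O9-C8 breaks, so C8 changes its partner among the two chain oxygens, and its hydrogen and carbonyl oxygen stay on it. C5-C4 rises to a double bond and C7-O9 rises to a double bond. O1-C5 drops to a single bond and C4-C7 drops to a single bond. The cyclopentyl ring and the methyl group have no bond that changes.

What is new in the product `C[C:7](=[O:9])/[CH:4]=[C:5](\[O:1][CH:8]=O)C1CCCC1`: C7 now bears a ketone carbonyl with O9, C5 bears the ester oxygen O1, and across C5-C4 O1 stands on the same side as C7.

Electronic energies in the gas phase, barriers from the reactant at its lowest located minimum; both levels on geometries from B3LYP-D3(BJ)/def2-SVP. This step's barrier reads 14.5 kcal/mol at M06-2X/def2-TZVP and 12.8 kcal/mol at ωB97M-V/def2-TZVP, a move by -1.7 kcal/mol. For that change the class's median is -2.1 kcal/mol over 160 steps computed alike; eight of ten lie between -2.6 kcal/mol and -1.7 kcal/mol; this step lies at the upper edge of that span. The barrier at M06-2X/def2-TZVP with the class's median added came within 0.5 kcal/mol of the barrier at ωB97M-V/def2-TZVP in eight of ten or more of these steps: allow for as much on a next step of the class. For this step the sum is 12.4 kcal/mol and the barrier at ωB97M-V/def2-TZVP 12.8 kcal/mol: 0.4 kcal/mol apart, within the allowance.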